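A: The forecaster pictured the step as a shift of the acetyl group from carbon to oxygen. The reaction is `C[C:7](=O)[CH2:3][CH:1]=[O:8]>>C[C:7](=O)[O:8][CH:1]=[CH2:3]`. In the reactant `C[C:7](=O)[CH2:3][CH:1]=[O:8]` the acetyl carbon C7 is bonded to the methylene carbon C3. In the product `[CH2:3]=[CH:1][O:8][C:7](C)=O` it is bonded to O8, which was the aldehyde oxygen.

B: So C7-C3 breaks and C7-O8 forms. What happens to the two bonds between them?

A: As drawn, C1-C3 rises to a double bond and C1-O8 drops to a single bond. The reacting atoms C7, C3, C1 and O8 form a ring of four atoms at the transition state.

B: How did the forecaster reason toward a barrier from that?

A: The forecaster reasoned that a four-centre migration would usually be very costly. It reasoned that the migrating carbonyl carbon could accept a lone pair of the oxygen into its empty antibonding orbital while the old carbon-carbon bond would still be partly intact. The forecaster pictured the migrating carbon in a tetrahedral-like arrangement, with the other three atoms expected to look like an enolate fragment. It expected this to bring the barrier below that of an alkyl or hydrogen shift. It expected poor overlap in the ring to take back part of that help.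

B: And the two partial bonds?

A: The forecaster pictured the migrating carbon bridging the two termini of the three-atom fragment. It expected both partial bonds to be stretched beyond their normal lengths to a comparable extent.

B: What did it make of the look of the transition state?

A: The forecaster concluded that a transition state with both bonds changed alike should be central.

B: Now to the saddle point itself. Bond orders (Wiberg, IAO basis) and IAO charges are ours, at B3LYP-D3(BJ)/def2-SVP on the geometries of the RGD1 data set. The saddle point and the energies are that set's own: electronic energies at B3LYP-D3/TZVP in the gas phase, each side as the set optimised it. The set assigned the saddle point to this reaction with a trained classifier, and it reports no path followed from it at a DFT level. Which of the two lengths do you want to take up?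

A: The forming bond. The optimised structure has C7-O8 at 1.89 Å at the transition state. On that length: the forecast of 1.85 Å for C7-O8 came out 0.04 Å too short, which counts as a hit.

B: And the breaking bond?

A: The same structure shows C7-C3 at 2.19 Å. The forecast of 2.00 Å for C7-C3 came out 0.19 Å too short.

B: What do the bond orders say about these two?

A: The ring carries a C7-O8 bond order of 0.40 and a C7-C3 bond order of 0.34. Expressed as shares, C7-O8 has made 37% of its change in bond order, and C7-C3 has made 65% of its change in bond order. By these shares, the two bonds have changed less evenly than the forecaster expected.

B: At the transition state, C7-O8 is less advanced than C7-C3. What about the two bonds that only change their order?

A: The computed values there are a C1-C3 bond order of 1.38 at the transition state and a C1-O8 bond order of 1.44.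

B: Where does that put the saddle point between the two sides?

A: On average the two forming and breaking bonds stand at 51% of their change in bond order. Alongside it stands a synchronicity of 0.73 at the transition state. As to the look of the transition state, the blind forecast that the transition state would be central holds: the transition state is central.

B: Then the energies. How do the two sides compare?

A: The calculation finds a -0.9 kcal/mol reaction energy. The way back has a reverse barrier above the product that comes to 53.4 kcal/mol.

B: And how high is the climb in the direction as written?

A: The acetyl shift has a barrier above the reactant that comes to 52.5 kcal/mol. For the height, the blind forecast of 56.0 kcal/mol for the barrier came out 3.5 kcal/mol too high.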